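`O=[N+]([O-])c1cccc([C:9]#[C:1][CH2:2][S:3][CH:7]=[CH2:6])c1`

Six atoms make the ring I have to watch: C9, C1, C2, S3, C7 and C6. The chain runs from C9 through C1, C2, S3 and C7 to C6, and the new bond joins C6 to C9. Here is the step as drawn: `O=[N+]([O-])c1cccc([C:9]#[C:1][CH2:2][S:3][CH:7]=[CH2:6])c1>>O=[N+]([O-])c1cccc([C:9]([CH2:6][CH:7]=[S:3])=[C:1]=[CH2:2])c1`. As drawn, from left to right, this step is a propargyl Claisen-type [3,3]-sigmatropic rearrangement to an allene.

Now I read the left side. S3 carries two carbons, C2 and C7. C2 is a methylene group joined to C1. C1 and C9 share a triple bond. C9 carries the aryl ring with its nitro group. C7 and C6 share a double bond, and C6 is a methylene end.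

Then the right side. C9 keeps the aryl ring and C1, and it now holds C6 as well. C9, C1 and C2 form the allene, with C2 as a methylene end. C1 is the middle carbon of the allene, double-bonded to both C9 and C2. C6 is joined to C7, and C7 carries S3 by a double bond. S3 has lost C2. C7 keeps its one hydrogen, and C2 and C6 keep their two each.

That gives me the bonds. C6-C9 forms. S3-C2 breaks. C7-S3 rises to a double bond. C6-C7 drops to a single bond. C2-C1 rises to a double bond. C1-C9 goes from triple to double. What is open I take as questions, one at a time.

I fix my terms. The bond orders are of Wiberg's kind, in the IAO basis. Unless something else is named, an energy here is an electronic energy at B3LYP-D3(BJ)/def2-SVP in the gas phase and a barrier is counted from the minimum at the reactant end of the path.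

I look at C6-C9 and S3-C2 now. 3% into the stretch of the path in which the bonds change, the electronic energy at B3LYP-D3(BJ)/def2-SVP in the gas phase stands at 8.8 kcal/mol above the minimum at the reactant end of the path; C6-C9 is 2.75 Å long (bond order 0.03), S3-C2 is 1.92 Å long (0.88).

Where does the transition state lie? The transition state comes at 47% of the stretch of the path in which the bonds change.

What share of the change in bond order stands at that point? The two forming and breaking bonds have made 47% of their change in bond order at the transition state, on average: by that measure (under 40% early, over 60% late) it is central; where it lies on the way, in per cent of the stretch, is another measure.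

How high is the saddle point? The climb there comes out as a barrier of 22.9 kcal/mol above the minimum at the reactant end of the path, in electronic energy at B3LYP-D3(BJ)/def2-SVP in the gas phase. Beside it I place a barrier of 29.0 kcal/mol above the minimum at the reactant end of the path, in electronic energy at ωB97M-V/def2-TZVP//B3LYP-D3(BJ)/def2-SVP in the gas phase. The path runs in one stage.

I go back to C6-C9 and S3-C2. 77% into the stretch of the path in which the bonds change, the electronic energy at B3LYP-D3(BJ)/def2-SVP in the gas phase stands at 9.8 kcal/mol above the minimum at the reactant end of the path; C6-C9 is 1.63 Å long (bond order 0.87), S3-C2 is 2.61 Å long (0.12). At 77% of that stretch the path is not yet at its end: the energy there lies 16.4 kcal/mol above the minimum at the product end of the path. The calculation gives a reaction energy that comes to -6.6 kcal/mol between the minima at the two ends of the path, in electronic energy at B3LYP-D3(BJ)/def2-SVP in the gas phase.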